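Groups on the reacting atoms, straight off the drawing: `C[CH2:4][OH:1].CC(C)(C)/[CH:5]=[N:3]/C>>C[CH:4]=[O:1].CC(C)(C)[CH2:5][NH:3]C`. On the left is ethanol: C4 carries a methyl group, the hydrogen H4 and the hydroxyl oxygen O1, and O1 carries H1. On the right is an imine: C5 carries a tert-butyl group and one hydrogen of its own, and its double bond runs to N3, which carries a methyl group. Two hydrogens travel in the same step, from the alcohol to the imine. H4 goes from carbon to carbon: H4-C4 breaks and H4-C5 forms. H1 goes from oxygen to nitrogen: O1-H1 breaks and H1-N3 forms. Between the heavy atoms, C4-O1 rises to a double bond and C5-N3 drops to a single bond. What comes out is acetaldehyde, its C4 left with a single hydrogen, and a secondary amine, whose C5 now bears two hydrogens and whose N3 bears the former H1.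

For this reaction's class there is a card (a summary in numbers, counted over reactions of one class), made from 54 reactions that we computed ourselves; as drawn, each is an uncatalysed transfer of two hydrogens from an alcohol to an imine; without exception they pair an alkanol, a primary alcohol, or a secondary alcohol with a methyl group on the carbinol carbon, with an imine of formaldehyde, an N-methyl aldimine of another aldehyde or an imine of acetone; in all they have 7 to 11 non-hydrogen atoms. At ωB97M-V/def2-TZVP//B3LYP-D3(BJ)/def2-SVP in the gas phase, all energies are electronic; a barrier counts from the separated molecules. The card's barriers: median 29.4 kcal/mol; eight in ten from 28.1 kcal/mol to 31.3 kcal/mol. For a member left out, the estimate by the others' median lies 1.0 kcal/mol from its calculated barrier on the mean; it comes within two kcal/mol for 85% of the members. For this reaction, left out of the count, the card says 29.5 kcal/mol. This reaction's own calculation finds a barrier of 28.8 kcal/mol. Against the card's middle eight tenths this barrier lies inside the span. By 0.7 kcal/mol the estimate is too high: a miss smaller than the card's mean error, 1.0 kcal/mol. At the saddle point, the card has H4-C5 between 1.51 Å and 1.54 Å in eight of ten reactions and estimates 1.53 Å; calculated: 1.52 Å; the card has H1-N3 between 1.10 Å and 1.16 Å in eight of ten reactions and estimates 1.14 Å; calculated: 1.14 Å; the card has H4-C4 between 1.26 Å and 1.29 Å in eight of ten reactions and estimates 1.28 Å; calculated: 1.28 Å; the card has O1-H1 between 1.32 Å and 1.47 Å in eight of ten reactions and estimates 1.38 Å; calculated: 1.36 Å.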